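The open chain on the left of `N[C:3](=[O:1])/[C:4](N)=[CH:6]/O>>N[C:3]1=[C:4](N)[C@@H:6](O)[O:1]1` holds an amino group on each of C3 and C4, with O1 on C3 and a hydroxyl group on C6. A carbon-oxygen bond forms, a carbon-carbon single bond becomes a double bond, a carbon-carbon double bond becomes a single bond and a carbon-oxygen double bond becomes a single bond: this pattern the step shares with the other members of its class, steps that start from one molecule, all from a public data set, all recomputed alike. Membership goes by the changing bonds and by which of them share an atom, not by what else the molecule bears; the largest member has 9 non-hydrogen atoms. C3 is the carbonyl carbon of an amide group: it holds O1 by a double bond and bears its amino group. Its neighbour C4 is joined to C6 by a double bond. C6, the end of the carbon chain, bears the hydroxyl group and one hydrogen. O1 and C6 stand at the two ends of the unit O1, C3, C4, C6, so a bond between them closes a ring. The new bond is C6-O1. In the same step C4-C6 drops to a single bond, C3-C4 rises to a double bond and C3-O1 drops to a single bond. At the saddle point the reacting atoms form a ring of four atoms. What is new in the product is a four-membered ring of O1, C3, C4 and C6: O1 now links C3 to C6, and C6, which bears O1, the hydroxyl group, one hydrogen and C4, is a stereocentre as drawn. Electronic energies in the gas phase, barriers from the minimum at the reactant end of the path; both levels on geometries from B3LYP-D3(BJ)/def2-SVP. This step's barrier is 48.5 kcal/mol at B3LYP-D3(BJ)/def2-SVP and 47.2 kcal/mol at ωB97M-V/def2-TZVP: it moves by -1.3 kcal/mol. Over 123 steps of the class, computed alike, that change has a median of -2.1 kcal/mol; its middle eight tenths run from -4.3 kcal/mol to -0.6 kcal/mol: this step lies inside that span. Here the allowance outweighs the class's median move, -2.1 kcal/mol; what carries over to a next step computed alike is the barrier at B3LYP-D3(BJ)/def2-SVP plus the class's median, with an allowance of 2.2 kcal/mol, as an estimate of the barrier at ωB97M-V/def2-TZVP: the sum lay that near in eight of ten or more of the steps counted. With nothing added this step's barriers at B3LYP-D3(BJ)/def2-SVP and at ωB97M-V/def2-TZVP lie 1.3 kcal/mol apart; with the median added the sum reads 46.4 kcal/mol and misses by 0.8 kcal/mol: within the allowance. This step belongs to the 123 steps counted.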